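Notes to self on one step, as drawn: `CN(C)C(=O)[C:1]1=[CH:4][C@@H:6](C)[C:7](=[O:9])[CH2:8]1>>CN(C)C(=O)[C:1](/[CH:4]=[CH:6]\C)=[CH2:8].[C-:7]#[O+:9]`.

The forecaster thought of the carbonyl carbon C7 leaving the ring with its oxygen. As drawn, from left to right, this step is a cheletropic loss of carbon monoxide from a cyclic ketone to a diene.

Reading the structures. The starting ketone is a five-membered ring. Going round it, the atoms are C1, C4, C6, C7 and C8, and the ring double bond lies between C1 and C4. C1 carries the dimethylamide group. C6 carries a methyl group and sits between C4 and C7. C7 is the ketone carbon with O9 on it. C8 is a methylene between C7 and C1. Right of the arrow stand the diene `[CH2:8]=[C:1](/[CH:4]=[CH:6]\C)C(=O)N(C)C` and carbon monoxide `[C-:7]#[O+:9]`. C6-C7 and C8-C7 break, so C7 and O9 leave the ring. C6-C4 rises to a double bond, C1-C8 rises to a double bond, C7-O9 rises to a triple bond, and C4-C1 drops to a single bond. The methyl and dimethylamide groups stay where they are.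

The forecaster reasoned that the two breaking bonds would be unequal. It expected C6 to take on partly radical or cationic character as its bond to C7 stretched. It reasoned that the methyl group would stabilise that end. C6-C7 should then be the more advanced bond and the longer one at the saddle. The forecaster argued that the amide group on C1 would act on the developing pi system. It judged that this effect would leave C8-C7 itself alone. That bond should then trail and stay the shorter one.

For the height, the forecaster reasoned that breaking two sigma bonds in one step would be costly. It expected diene conjugation and the release of the ring to pay back only part of that cost. The methyl and amide groups should bring the barrier down somewhat from the parent ring. The forecaster pictured both bonds stretched beyond their normal length but still unbroken. It concluded that the saddle point would sit roughly midway, a central transition state.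

Three questions go to the calculation: the lengths of the two breaking bonds, the place of the saddle on the path, and the height of the climb.

Take the bond to the methyl-bearing carbon. The optimised structures have a C6-C7 distance of 1.54 Å at the reactant end of the path and a C6-C7 distance of 2.17 Å at the transition state. The forecast of 2.30 Å for C6-C7 came out 0.13 Å too long, which counts as a hit.

Now the methylene side of the ring. Here the structures have a C8-C7 distance of 1.53 Å at the reactant end of the path and a C8-C7 distance of 2.14 Å at the transition state. The forecast of 2.10 Å for C8-C7 came out 0.04 Å too short, which counts as a hit.

What does the motion over the top look like? The mode that leads across comes with a single imaginary frequency of 461i cm-1. Of the stretching of the two breaking bonds in the imaginary mode, C6-C7 makes up 47%, and of the stretching of the two breaking bonds in the imaginary mode, C8-C7 makes up 53%. The path runs in one stage. Along the path C6-C7 and C8-C7 change together.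

How much of each bond survives? Bond orders are Wiberg bond orders in the IAO basis and charges are IAO charges, at B3LYP-D3(BJ)/def2-SVP. Around C7, the bond order of C6-C7 at the transition state, 0.36, and that of C8-C7, 0.39, are about the same. In the rest of the ring, where the double bonds move, the calculation has a bond order of 1.42 for C6-C4 at the transition state, a bond order of 1.39 for C1-C8 and a bond order of 1.37 for C4-C1. The departing carbonyl carries a bond order of 2.28 for C7-O9.

Where on the path is the saddle, then? C6-C7 has made 62% of its change in bond order, and C8-C7 has made 60% of its change in bond order. C6-C7 and C8-C7 are about equally far along at the transition state. The two breaking bonds have made 61% of their change in bond order on average at the transition state. The blind forecast that the transition state would be central does not hold: the saddle point is late.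

Where does the charge sit on the three ring carbons that lose a bond to each other? The ketone carbon C7 has a charge of 0.39 e on C7 at the reactant end of the path and a charge of 0.20 e on C7 at the transition state. C6 has a charge of -0.15 e on C6 at the reactant end of the path and a charge of -0.10 e on C6 at the transition state. C8 has a charge of -0.30 e on C8 at the reactant end of the path and a charge of -0.25 e on C8 at the transition state.

On to energies. Unless something else is named, an energy here is an electronic energy at ωB97M-V/def2-TZVP on geometries from B3LYP-D3(BJ)/def2-SVP in the gas phase, and a barrier is counted from the minimum at the reactant end of the path. The balance of the whole step is a reaction energy in electronic energy between the minima at the two ends of the path at ωB97M-V/def2-TZVP//B3LYP-D3(BJ)/def2-SVP in the gas phase that comes to 25.4 kcal/mol.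

How much do the surroundings matter? Going from the gas phase to a conductor-like polarizable continuum model of toluene at B3LYP-D3(BJ)/def2-SVP, in electronic energy, raises the barrier, counted from the reactant at its lowest located minimum, by 1.2 kcal/mol. Going from the gas phase to the SMD (solvation model based on density) continuum model of toluene at B3LYP-D3(BJ)/def2-SVP, in electronic energy, raises the barrier, counted from the reactant at its lowest located minimum, by 2.7 kcal/mol. Going from the gas phase to a conductor-like polarizable continuum model of acetonitrile at B3LYP-D3(BJ)/def2-SVP, in electronic energy, raises the barrier, counted from the reactant at its lowest located minimum, by 2.1 kcal/mol. Going from the gas phase to the SMD (solvation model based on density) continuum model of acetonitrile at B3LYP-D3(BJ)/def2-SVP, in electronic energy, raises the barrier, counted from the reactant at its lowest located minimum, by 3.6 kcal/mol.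

And how high is the climb itself? Keeping the structures of the saddle point and of the minima on both sides as B3LYP-D3(BJ)/def2-SVP gave them, the barrier in electronic energy above the minimum at the reactant end of the path in the gas phase is 55.1 kcal/mol at B3LYP-D3(BJ)/def2-SVP, 55.0 kcal/mol at B3LYP/6-31G(d), 56.8 kcal/mol at M06-2X/6-31G(d), 60.5 kcal/mol at ωB97X-D/6-311+G(d,p) and 57.8 kcal/mol at ωB97M-V/def2-TZVP. The blind forecast of 46.0 kcal/mol for the barrier in electronic energy above the minimum at the reactant end of the path at ωB97M-V/def2-TZVP//B3LYP-D3(BJ)/def2-SVP in the gas phase came out 11.8 kcal/mol too low.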